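Take the bonds in `O=[C:3]1[CH:9]=[C:6](c2ccccc2Cl)[CH2:8]1>>O=[C:3]=[CH:9][C:6](c1ccccc1Cl)=[CH2:8]`: C3-C8 is the one bond that has to break, and none has to form. The reactant is a four-membered ring ketone with a double bond in the ring. In that ring, C3 carries the carbonyl oxygen, C9 carries one hydrogen, C8 is the methylene end, and C6 holds the ortho-chlorophenyl group. Reading the drawn product, C9-C6 drops to a single bond, while C3-C9 and C6-C8 each rise to a double bond. The carbonyl carbon C3 ends up double-bonded on both sides, and the methylene end hangs off C6 as a terminal alkene.

The step drawn here, read from left to right, is an electrocyclic ring opening of a cyclobutenone to a vinylketene.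

Before I care about the energy, I want to see the top of the path. How far has C3-C8 stretched there? Has the double bond started to move around the ring? Where does the structure lie between the two ends?

Charges are IAO charges and bond orders are Wiberg bond orders in the IAO basis, at B3LYP-D3(BJ)/def2-SVP. In the calculation, the path opens with C3-C8 at 1.56 Å at the reactant end of the path, and its saddle point has C3-C8 at 2.11 Å at the transition state. That same structure carries a bond order of 0.43 for C3-C8, and C3-C8 has covered 56% of the way to its product bond order. The bonds that shift their order carry a bond order of 1.35 for C3-C9, a bond order of 1.33 for C6-C8 and a bond order of 1.35 for C9-C6. As for the position on the path, this is a central transition state. Along the path the bonds change in one stage.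

What happens to the charge on the two ends of the parting bond? The two carbons open with 0.37 e on C3 at the reactant end of the path and -0.30 e on C8. The saddle point has 0.40 e on C3 at the transition state and -0.37 e on C8.

Now for what a chemist planning this step asks next: how high is the climb, and where does it finish? What follows is electronic energy at PBE0-D3(BJ)/def2-TZVP on geometries from B3LYP-D3(BJ)/def2-SVP in the gas phase wherever nothing else is named, with each barrier counted from the reactant at its lowest located minimum. The ring opening faces a 29.1 kcal/mol barrier above the reactant at its lowest located minimum, in electronic energy at PBE0-D3(BJ)/def2-TZVP//B3LYP-D3(BJ)/def2-SVP in the gas phase. The open-chain product `C=C(C=C=O)c1ccccc1Cl` comes with a reaction energy between the reactant and the product, each at its lowest located minimum, in electronic energy at PBE0-D3(BJ)/def2-TZVP//B3LYP-D3(BJ)/def2-SVP in the gas phase that comes to 3.7 kcal/mol.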